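`C/[CH:8]=[CH:5]/[CH2:9][Se@:4](C)=[O:3]`

The bond C8-O3 has to be made and the bond C9-Se4 has to be broken in `C/[CH:8]=[CH:5]/[CH2:9][Se@:4](C)=[O:3]>>C[C@@H:8]([CH:5]=[CH2:9])[O:3][Se:4]C`. As drawn, from left to right, this step is a [2,3]-sigmatropic rearrangement of an allylic sulfoxide or selenoxide (the Mislow-Evans type). The reactant is an allylic selenoxide: Se4 is a stereocentre carrying a methyl group, the double-bonded oxygen O3 and the methylene carbon C9. C9 is joined to C5, and C5 is joined by a trans double bond to C8, which bears a methyl group and one hydrogen. The product is a selenenate ester in which O3 links Se4 to C8. Se4 has two neighbours there, O3 and its methyl group. C8 is a stereocentre in the product, bearing hydrogen, a methyl group, O3 and C5, and C5 carries C9 as a methylene end. C5-C9 rises to a double bond, C8-C5 drops to a single bond, and Se4-O3 drops to a single bond. Both levels are run on one set of geometries, from B3LYP-D3(BJ)/def2-SVP; the comparison is of electronic energies in the gas phase; each reaction energy is taken between the reactant and the product, each at its lowest located minimum. This step's reaction energy is -17.6 kcal/mol at B3LYP-D3(BJ)/def2-SVP and -14.9 kcal/mol at ωB97M-V/def2-TZVP: the reaction energy shifts by +2.7 kcal/mol. Within the class, over 139 counted steps, the shift has its median at +8.8 kcal/mol; +2.1 kcal/mol to +10.7 kcal/mol holds eight of ten; this step, one of those counted, lies inside that span. On a further step of the class, add 8.8 kcal/mol to the value at B3LYP-D3(BJ)/def2-SVP, and the result estimates that step's reaction energy at ωB97M-V/def2-TZVP, give or take 6.7 kcal/mol, as far as that span reaches from the median; the margin is on the shift between the two levels alone, not on how accurate either level is. Worked on this step, -17.6 kcal/mol plus 8.8 kcal/mol makes -8.8 kcal/mol; the value computed at ωB97M-V/def2-TZVP is -14.9 kcal/mol, 6.1 kcal/mol away, inside the margin.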